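`CC/[CH:8]=[CH:7]/C(=[OH+])[CH:1]=[CH2:9]`

Look first at what hangs on the reacting atoms, class. At one end of the chain stands C9, a methylene end with two hydrogens, doubly bonded to C1. C1 carries one hydrogen and connects to a carbon that bears an oxygen. At the other end stands C8, which carries an ethyl group and one hydrogen and is doubly bonded to C7. C7 carries one hydrogen and connects to that same oxygen-bearing carbon from the other side. The oxygen is doubly bonded to its carbon, holds one hydrogen and bears the formal positive charge. You have a chain of five carbons, then, with the oxygen-bearing carbon in the middle and a double bond on each side of it. The drawing puts the ethyl group and the oxygen-bearing carbon on opposite sides of the C7-C8 double bond.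

Now write the step down: `CC/[CH:8]=[CH:7]/C(=[OH+])[CH:1]=[CH2:9]>>CC[C@H:8]1[CH2:9][CH+:1]C(O)=[CH:7]1`.

What happens to the chain? Its two ends join: the new bond C9-C8 forms. How large is the ring in the product? The product as drawn holds a five-membered ring, and all five chain carbons belong to it. The ethyl group stays outside the ring, on C8, which now has four different neighbours: a hydrogen, the ethyl group, C9 and C7.

And the double bonds? C9-C1 drops to a single bond, and C7-C8 drops to a single bond. The product draws one double bond in the ring, between the oxygen-bearing carbon and C7. The oxygen is now a hydroxyl group with no formal charge, and the formal positive charge stands on C1, which keeps its one hydrogen. One bond forms, none breaks, and no hydrogen changes its atom.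

How high is the pass to this ring?

Each number in a solvent rests on single points at the gas-phase geometries, in electronic energy at B3LYP-D3(BJ)/def2-SVP, and is set against the gas phase; the barrier is counted from the minimum at the reactant end of the path; up to 0.5 kcal/mol counts as about the same.

In the calculation, the ring closure faces a barrier of 21.1 kcal/mol in the gas phase.

In acetonitrile the conductor-like model lowers the barrier by 1.8 kcal/mol and SMD lowers it by 2.9 kcal/mol.

In toluene the conductor-like model lowers the barrier by 1.1 kcal/mol and SMD lowers it by 1.7 kcal/mol.

In the conductor-like model the barrier comes out 0.7 kcal/mol lower in acetonitrile than in toluene.

The charges are IAO charges.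

The labelled atoms are C1 and C7, the two neighbours of the oxygen-bearing carbon, together with C8, the carbon with the ethyl group, and C9, the methylene end: the new bond C9-C8 forms between the chain ends, C9-C1 drops to a single bond and C7-C8 drops to a single bond.

At the transition state the labelled atoms bear 0.19 e less charge, signs aside, than at the reactant end of the path.

In every 100 steps computed alike whose labelled atoms bear over 0.10 e less charge, signs aside, at the transition state, acetonitrile in the conductor-like model lowers the barrier in 31, raises it in 32 and leaves it about the same in 37: this step belongs to the 31 with the lower barrier; in SMD acetonitrile lowers this step's barrier.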